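The question: how high is the barrier of the step `CCC[C:8]1=[CH:9][CH2:4][S:3][CH:5]=[CH:7]1>>CCC/[C:8]([CH:9]=[CH2:4])=[CH:7]/[CH:5]=[S:3]`, and what does its transition state look like?

The forecaster could see the two structures, the bonds that change, the level, the medium and the question; it could see no number of the calculation. The drawing comes first. One molecule stands on each side of the arrow, and the same atoms appear on both sides. On the left is a ring of six atoms: S3, C4, C9, C8, C7 and C5. S3 is bonded to the saturated carbon C4 and to C5. C9 and C8 share one ring double bond, and C7 and C5 share the other. C4 carries two hydrogens, C9, C7 and C5 carry one each, and C8 bears the propyl group and no hydrogen. On the right the ring is open: S3-C4 breaks, and the six atoms form a chain running from S3 to C4. In that chain S3-C5 rises to a double bond, C8-C7 rises to a double bond and C4-C9 rises to a double bond. C9-C8 drops to a single bond, and so does C7-C5. The chain has three double bonds separated by two single bonds, with sulfur at one end and a methylene end at the other. The propyl group stays on C8.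

The step drawn here, read from left to right, is a six-electron ring opening of a 2H-thiopyran, in which the bond from sulfur to the saturated ring carbon breaks, to an open-chain thiocarbonyl compound with a cis middle double bond.

The forecaster reasoned that the new carbon-sulfur double bond would be weak next to the carbon-carbon double bond and the carbon-sulfur single bond that it would replace. It concluded that the open-chain product should lie above the ring in energy. The forecaster argued that such an uphill step should have a late transition state. It expected the sulfur-carbon bond to be stretched well past a normal single bond at that point. The forecaster expected a barrier that would pay for the poor double bond. It guessed one figure for that barrier and one for the stretched bond.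

The answer starts with the energies. Energies are given in free energy (harmonic, 1 M) at ωB97M-V/def2-TZVP//B3LYP-D3(BJ)/def2-SVP in the gas phase and a barrier is counted from the reactant at its lowest located minimum, unless something else is named. The path has a single stage, and the saddle point on it has a single imaginary frequency of 244i cm-1. The passage from ring to open chain carries a reaction energy of 17.4 kcal/mol at ωB97M-V/def2-TZVP//B3LYP-D3(BJ)/def2-SVP in the gas phase, in free energy (harmonic, 1 M), between the reactant and the product, each at its lowest located minimum. The climb to the saddle point comes out as a barrier of 29.9 kcal/mol at ωB97M-V/def2-TZVP//B3LYP-D3(BJ)/def2-SVP in the gas phase, in free energy (harmonic, 1 M), above the reactant at its lowest located minimum. The blind forecast of 25.0 kcal/mol for the barrier in free energy (harmonic, 1 M) above the reactant at its lowest located minimum at ωB97M-V/def2-TZVP//B3LYP-D3(BJ)/def2-SVP in the gas phase came out 4.9 kcal/mol too low.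

The breaking bond is the next thing to measure. The optimised geometries have S3-C4 at 1.84 Å at the reactant end of the path and S3-C4 at 2.58 Å at the transition state. The forecast of 2.35 Å for S3-C4 came out 0.23 Å too short.

Charges and bond orders come next. By bond order is meant the Wiberg bond order in the IAO basis, by charge the IAO charge, at B3LYP-D3(BJ)/def2-SVP. At the sulfur end of the breaking bond the calculation assigns a charge of 0.18 e on S3 at the reactant end of the path and a charge of -0.03 e on S3 at the transition state. The carbon end has a charge of -0.31 e on C4 at the reactant end of the path and a charge of -0.21 e on C4 at the transition state.

The remaining question is how far the six ring bonds have come at the saddle point. The breaking bond has an S3-C4 bond order of 0.32, and S3-C4 stands at 73% of its change in bond order. The bonds at the two ends of the future chain show an S3-C5 bond order of 1.58 and a C4-C9 bond order of 1.58. The bond in the middle of the future chain has a C8-C7 bond order of 1.43. The remaining pair of ring bonds shows a C9-C8 bond order of 1.29 and a C7-C5 bond order of 1.36. The blind forecast that the transition state would be late holds: the saddle point is late.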